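`C[Si](C)(C)[C@@H:1]1[C:6](=O)[CH:4]=[C:7]1c1ccncc1>>C[Si](C)(C)/[CH:1]=[C:7](/c1ccncc1)[CH:4]=[C:6]=O`

`COC[C:7]1=[CH:4][C:6](=O)[C@H:1]1[Si](C)(C)C>>COC/[C:7]([CH:4]=[C:6]=O)=[CH:1]/[Si](C)(C)C`

One class holds both reactions shown: taken from left to right as drawn, either one is an electrocyclic ring opening of a cyclobutenone to a vinylketene.

Both reactions involve the same four carbons, C1, C6, C4 and C7, with a trimethylsilyl group and a hydrogen on C1, a hydrogen on C4, and a doubly bonded oxygen on C6. On the left-hand side of the 4-pyridyl member and of the methoxymethyl member stands a four-membered ring, closed by C6-C1 and C7-C1. In this ring, C6 is the ketone carbon, C4-C7 is the double bond, and C1 is a stereocentre. On the right-hand side of each member stands an open chain: C1 is doubly bonded to C7, C7 is singly bonded to C4, and C4 is doubly bonded to C6, which keeps its oxygen as the end of a ketene. The changes are the same in both members. C6-C1 breaks, and the right-hand side has no bond between atoms that are unbonded on the left. C7-C1 rises to a double bond, C6-C4 rises to a double bond, and C4-C7 drops to a single bond.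

The one group that is changed stands on C7. In the 4-pyridyl member it is a pyridine ring, bound to C7 through the ring carbon opposite the nitrogen. In the methoxymethyl member it is a methylene carbon bound to C7 and carrying a methoxy oxygen. On both sides of each reaction, this group sits directly on C7, an atom whose bonds to C1 and C4 both change.

Gas phase and electronic energy are common to the four reaction energies; the structures of reactants and products were optimised once, at B3LYP-D3(BJ)/def2-SVP, and both levels use them; which member has the lower, that is the more negative, reaction energy is said only for differences above 1.0 kcal/mol; for both members the reaction energy is taken between the reactant and the product, each at its lowest located minimum, right-hand side less left-hand side.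

The reaction energies at B3LYP/def2-SVP are 0.4 kcal/mol (the 4-pyridyl member) and -4.7 kcal/mol (the methoxymethyl member): a difference of 5.1 kcal/mol, and the methoxymethyl member lies lower.

For the reaction energy at B3LYP-D3(BJ)/def2-SVP the calculation returns 1.1 kcal/mol for the 4-pyridyl member and -3.9 kcal/mol for the methoxymethyl member: a difference of 5.0 kcal/mol, and the methoxymethyl member lies lower.

The difference, the methoxymethyl member's reaction energy less the 4-pyridyl member's, is itself a reaction energy: that of a formal exchange, the methoxymethyl member's reaction run forwards and the 4-pyridyl member's run backwards.

From B3LYP/def2-SVP to B3LYP-D3(BJ)/def2-SVP, +0.7 kcal/mol is the shift of the 4-pyridyl member's reaction energy and +0.8 kcal/mol that of the methoxymethyl member's; the difference reads -5.1 kcal/mol at B3LYP/def2-SVP and -5.0 kcal/mol at B3LYP-D3(BJ)/def2-SVP and so changes by 0.1 kcal/mol.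

For this class the count runs over 350 pairs, which draw on 307 reactions: the median shift of a reaction energy is 0.6 kcal/mol in size, the median change of a difference 0.4 kcal/mol; eight in ten differences change by 0.8 kcal/mol or less; a lower member is named at B3LYP/def2-SVP in 253 pairs; at B3LYP-D3(BJ)/def2-SVP that member stays lower in 238, gives way in none, and the call is too close in 15; this pair was itself counted.

Looking ahead to the next pair of this class, take the difference as it stands at B3LYP/def2-SVP and use that value at B3LYP-D3(BJ)/def2-SVP: eight pairs out of ten stay within 0.8 kcal/mol; in 238 of the 253 ranked pairs the lower member stays the same; one reaction energy alone shifts by 0.6 kcal/mol in the median, more than the 0.4 kcal/mol of a difference but short of double; what is measured is the change of level, not the error of either level.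

Held against that rule, this pair's difference changes by 0.1 kcal/mol, within the rule's 0.8 kcal/mol; the methoxymethyl member stays the lower member, at B3LYP/def2-SVP and at B3LYP-D3(BJ)/def2-SVP.

How often such an estimate holds was counted on some computed cases of the class; for further cases it may hold less often.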